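Start from the drawing: `C[C:2]#[N+:1][N-:6]/[C:3](C)=[N:7]/C(F)(F)F>>C[c:2]1[n:1][n:6][c:3](C)[n:7]1C(F)(F)F`. C2 carries a methyl group and sits in a triple bond to N1, which has the formal plus charge. N6, next along the chain, has the formal minus charge and is bonded to C3. C3 carries the second methyl group and a double bond to N7, and N7 carries the trifluoromethyl group. So the chain ends are C2 and N7, and one new bond joins them: C2-N7 forms. The product is a five-membered ring. In its drawing N6-C3 rises to a double bond, C3-N7 drops to a single bond, and C2-N1, triple on the left, is double on the right.

The step drawn here, read from left to right, is a ring closure of an N-imidoyl nitrile imine to a 4H-1,2,4-triazole.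

Note to self: the saddle point and the minima on both sides were optimised at B3LYP-D3(BJ)/def2-SVP, and the other two levels here are single points on those geometries. Open questions: how high is the barrier at the geometry's own level, what is the reaction energy there, and how far do the other levels sit from those values?

Convention for all of this: barriers are counted from the reactant at its lowest located minimum; unless something else is named they are given in electronic energy, in the gas phase, at B3LYP-D3(BJ)/def2-SVP. For the ring closure, the calculation finds a barrier of 4.9 kcal/mol in electronic energy above the reactant at its lowest located minimum at B3LYP-D3(BJ)/def2-SVP in the gas phase. Between the two ends of the step stands a -42.6 kcal/mol reaction energy in electronic energy between the separate, relaxed molecules of the two sides at B3LYP-D3(BJ)/def2-SVP in the gas phase.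

Next comes a new functional with the basis set kept: PBE0-D3(BJ)/def2-SVP. The single point there gives a barrier of 4.9 kcal/mol in electronic energy above the reactant at its lowest located minimum at PBE0-D3(BJ)/def2-SVP//B3LYP-D3(BJ)/def2-SVP in the gas phase. For the two ends of the step, the entry is a -47.7 kcal/mol reaction energy in electronic energy between the separate, relaxed molecules of the two sides at PBE0-D3(BJ)/def2-SVP//B3LYP-D3(BJ)/def2-SVP in the gas phase. Going from B3LYP-D3(BJ)/def2-SVP to PBE0-D3(BJ)/def2-SVP//B3LYP-D3(BJ)/def2-SVP, in electronic energy in the gas phase, moves the barrier, counted from the reactant at its lowest located minimum, by 0.1 kcal/mol, which counts as about the same.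

Then a new basis set with that functional kept: PBE0-D3(BJ)/def2-TZVP. This single point puts the saddle point at a barrier of 4.9 kcal/mol in electronic energy above the reactant at its lowest located minimum at PBE0-D3(BJ)/def2-TZVP//B3LYP-D3(BJ)/def2-SVP in the gas phase. The two ends of the step stand at a -46.1 kcal/mol reaction energy in electronic energy between the separate, relaxed molecules of the two sides at PBE0-D3(BJ)/def2-TZVP//B3LYP-D3(BJ)/def2-SVP in the gas phase. Going from B3LYP-D3(BJ)/def2-SVP to PBE0-D3(BJ)/def2-TZVP//B3LYP-D3(BJ)/def2-SVP, in electronic energy in the gas phase, moves the barrier, counted from the reactant at its lowest located minimum, by 0.0 kcal/mol, which counts as about the same.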